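Which bonds change when diazoethane meets this acetyl quinone, and how far does the barrier of that step depend on the kind of calculation?

Begin with the groups on and next to the reacting atoms in `C[CH:9]=[N+:7]=[N-:6].CC(=O)C1=CC(=O)[CH:4]=[CH:3]C1=O>>CC(=O)C1=CC(=O)[C@@H:4]2[C@@H:9](C)[N:7]=[N:6][C@@H:3]2C1=O`. As drawn, from left to right, this step is a 1,3-dipolar cycloaddition of a diazo compound to an alkene.

Take the two molecules one at a time. In diazoethane, C9 carries a methyl group and one hydrogen and is double-bonded to N7, the middle nitrogen of the chain, which bears a formal positive charge. N6, at the end of the chain, bears a formal negative charge. The other partner is a six-membered ring with two ketone carbonyl groups. C3 and C4 are joined by a ring double bond, and each carries one hydrogen. C3 is bonded to the ring carbonyl carbon whose other neighbour holds the acetyl group. C4 is bonded to the second ring carbonyl carbon, whose other neighbour is a ring carbon bearing a hydrogen. That ring carbon and the acetyl-bearing carbon share the second ring double bond, which is untouched in the step as drawn.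

Two bonds form: C9-C4 and N6-C3. C9-N7 drops to a single bond, and C4-C3 drops to a single bond. The link between N7 and N6 is drawn double on both sides of the arrow. At the saddle point the reacting atoms form a ring of five atoms.

New in the product is a five-membered ring of C9, N7, N6, C3 and C4, fused to the six-membered ring along C4-C3. Its two nitrogens carry no formal charge, C9 bears the methyl group and a hydrogen, and C3 and C4 each bear a hydrogen.

Geometries from B3LYP-D3(BJ)/def2-SVP; on them electronic energies in the gas phase, barriers from the complex of the two partners. From the separated molecules this step's barrier at B3LYP-D3(BJ)/def2-SVP reads 0.9 kcal/mol; they first bind to a complex 12.7 kcal/mol below them, and from that complex the barriers here are counted. The depth of the complex is no sharp number here: in a double-zeta basis close partners borrow each other's basis functions, and that lowers both the complex and the transition state by a few kcal/mol against the separated molecules. 13.6 kcal/mol at B3LYP-D3(BJ)/def2-SVP, 12.7 kcal/mol at ωB97M-V/def2-TZVP: this step's barrier moves by -0.9 kcal/mol between the two. Over 674 steps of the class, computed alike, that change has a median of +2.0 kcal/mol; its middle eight tenths run from +1.0 kcal/mol to +3.0 kcal/mol: this step lies under the lower end of that span. A next step of this class computed alike: its barrier at B3LYP-D3(BJ)/def2-SVP plus the class's median, give or take 1.0 kcal/mol, is what to expect at ωB97M-V/def2-TZVP: it held in eight of ten or more of these steps. On this step itself 13.6 kcal/mol with the median added gives 15.6 kcal/mol, 2.9 kcal/mol from the 12.7 kcal/mol at ωB97M-V/def2-TZVP: outside that allowance; with nothing added the two barriers lie 0.9 kcal/mol apart; this step is itself among the 674 steps counted.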